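I start at the reactant end of the path, where two partners stand and no bond has changed yet. The reaction as drawn is `C[N-:8][N+:9]#[C:3]C(F)(F)F.c1coc([C:2](C2CC2)=[O:1])n1>>C[N:8]1[N:9]=[C:3](C(F)(F)F)[O:1][C@:2]1(c1ncco1)C1CC1`. I take the left side apart. The species `C[N-:8][N+:9]#[C:3]C(F)(F)F` has a methyl group on N8. N8 carries the formal negative charge. N9 carries the formal positive charge, and it is joined to N8 on one side and triple-bonded to C3 on the other. C3 bears the trifluoromethyl group. That makes one partner, a chain of three reacting atoms. The other partner is `[O:1]=[C:2](c1ncco1)C1CC1`. Its C2 is double-bonded to O1. C2 also bears a cyclopropyl ring and an oxazole ring, attached through the ring carbon between the ring oxygen and the ring nitrogen.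

As drawn, from left to right, this step is a 1,3-dipolar cycloaddition of a nitrile imine to a carbonyl group.

Now I count what must change. Two bonds form, C3-O1 and N8-C2. O1-C2 drops to a single bond. The right side is `C[N:8]1[N:9]=[C:3](C(F)(F)F)[O:1][C@:2]1(c1ncco1)C1CC1`. I read a ring of five atoms in it. N8 holds the methyl group and is bonded to N9 and C2. N9 is double-bonded to C3. C3 keeps the trifluoromethyl group and is bonded to O1. C2 keeps both of its rings. That settles the drawing.

Energies come next. I fix the convention: unless the sentence names something else, read every energy as electronic energy at B3LYP-D3(BJ)/def2-SVP in the gas phase and every barrier as measured from the complex of the two partners. Bonds need one too: charges are IAO charges and bond orders are Wiberg bond orders in the IAO basis.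

Now I move along the path. Two pairs of atoms are what I watch: C3 with O1, N8 with C2. 24% into the stretch of the path in which the bonds change, the electronic energy at B3LYP-D3(BJ)/def2-SVP in the gas phase stands at 11.8 kcal/mol above the complex of the two partners; C3-O1 is 2.10 Å long (bond order 0.18), N8-C2 is 2.44 Å long (0.13).

Where does the transition state lie? The transition state lies at 36% of the stretch of the path in which the bonds change. How high does the energy stand at that spot? That spot carries a barrier of 13.0 kcal/mol in electronic energy above the complex of the two partners at B3LYP-D3(BJ)/def2-SVP in the gas phase. Right beside it I put a barrier of 14.1 kcal/mol in electronic energy above the complex of the two partners at ωB97M-V/def2-TZVP//B3LYP-D3(BJ)/def2-SVP in the gas phase.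

How far have the bond changes come at that spot? Judged by how far the bond changes have come at the transition state, 27% on average (under 40% early, over 60% late), the transition state is early; the per cent of the stretch says where it lies on the way, which is another measure. I note one plain statement on the whole path: the path runs in one stage.

I go past the transition state now and look at the same two pairs, C3 with O1 and N8 with C2. 75% into the stretch of the path in which the bonds change, the electronic energy at B3LYP-D3(BJ)/def2-SVP in the gas phase stands at 6.1 kcal/mol below the complex of the two partners; C3-O1 is 1.43 Å long (bond order 0.91), N8-C2 is 1.93 Å long (0.61). From the point at 75% of that stretch the energy has 30.3 kcal/mol yet to fall to the minimum at the product end of the path. The calculation gives a -36.4 kcal/mol reaction energy in electronic energy between the minima at the two ends of the path at B3LYP-D3(BJ)/def2-SVP in the gas phase. B3LYP-D3(BJ)/def2-SVP puts this step's reaction energy too high: on the same geometries ωB97M-V/def2-TZVP gives -46.5 kcal/mol.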